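`[CH2:1]=[N+:3]=[N-:4].C[Si](C)(C)[C:5]#[CH:2]`

Ring where the bonds change: C1, N3, N4, C2 and C5, the five reacting atoms at the saddle point of `[CH2:1]=[N+:3]=[N-:4].C[Si](C)(C)[C:5]#[CH:2]>>C[Si](C)(C)[C:5]1=[CH:2][N:4]=[N:3][CH2:1]1`. Walking round it from the left side, C1 is the methylene end of the diazo compound `[CH2:1]=[N+:3]=[N-:4]`, N3 is its middle nitrogen with the positive formal charge, and N4 is its end nitrogen with the negative one. In the alkyne `[CH:2]#[C:5][Si](C)(C)C`, C5 carries the trimethylsilyl group and C2 carries a hydrogen. The step drawn here, read from left to right, is a 1,3-dipolar cycloaddition of a diazo compound to an alkyne.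

Reading the drawing, two bonds form: C1-C5 and N4-C2. C1-N3 drops to a single bond. C5-C2 is drawn triple in the alkyne and double in the product `C[Si](C)(C)[C:5]1=[CH:2][N:4]=[N:3][CH2:1]1`, whose drawn ring has five members and keeps the silyl group on C5.

The saddle point and the minima on both sides were optimised at B3LYP-D3(BJ)/def2-SVP, and every other level here is a single point on those geometries. So, for my later self, the open questions are these. How high is the barrier at each level? What separates each single point from the geometry's own level? And what happens to the energy between the two sides of the step?

What follows is electronic energy at B3LYP-D3(BJ)/def2-SVP in the gas phase, with each barrier counted from the separated molecules, wherever nothing else is named. Shifts come first, one level at a time, with the order taken from the names. To begin with, from B3LYP-D3(BJ)/def2-SVP to B3LYP/6-31G(d)//B3LYP-D3(BJ)/def2-SVP the barrier, counted from the separated molecules, rises by 4.9 kcal/mol; both barriers are in electronic energy in the gas phase. Then comes the pair with one functional name and two basis sets, and for the first of that pair, from B3LYP-D3(BJ)/def2-SVP to M06-2X/6-311+G(d,p)//B3LYP-D3(BJ)/def2-SVP the barrier, counted from the separated molecules, rises by 3.2 kcal/mol; both barriers are in electronic energy in the gas phase. For its partner, from B3LYP-D3(BJ)/def2-SVP to M06-2X/def2-TZVP//B3LYP-D3(BJ)/def2-SVP the barrier, counted from the separated molecules, rises by 5.0 kcal/mol; both barriers are in electronic energy in the gas phase. The remaining single point is the one on the same basis set as the geometry's own level, and there from B3LYP-D3(BJ)/def2-SVP to PBE0-D3(BJ)/def2-SVP//B3LYP-D3(BJ)/def2-SVP the barrier, counted from the separated molecules, moves by 0.9 kcal/mol: the two values count as about the same; both barriers are in electronic energy in the gas phase.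

Now the barriers themselves, in the same order. The reference point is a barrier of 12.7 kcal/mol at B3LYP-D3(BJ)/def2-SVP in the gas phase, in electronic energy, above the separated molecules. The first single point yields a barrier of 17.6 kcal/mol at B3LYP/6-31G(d)//B3LYP-D3(BJ)/def2-SVP in the gas phase, in electronic energy, above the separated molecules. The pair comes next, opening with a barrier of 15.9 kcal/mol at M06-2X/6-311+G(d,p)//B3LYP-D3(BJ)/def2-SVP in the gas phase, in electronic energy, above the separated molecules. Its partner has a barrier of 17.7 kcal/mol at M06-2X/def2-TZVP//B3LYP-D3(BJ)/def2-SVP in the gas phase, in electronic energy, above the separated molecules. The list of barriers closes with a barrier of 11.8 kcal/mol at PBE0-D3(BJ)/def2-SVP//B3LYP-D3(BJ)/def2-SVP in the gas phase, in electronic energy, above the separated molecules.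

Now the two ends of the step, level by level. The reference entry here is a -49.8 kcal/mol reaction energy at B3LYP-D3(BJ)/def2-SVP in the gas phase, in electronic energy, between the separate, relaxed molecules of the two sides. The first single point yields a -48.0 kcal/mol reaction energy at B3LYP/6-31G(d)//B3LYP-D3(BJ)/def2-SVP in the gas phase, in electronic energy, between the separate, relaxed molecules of the two sides. The pair opens with a -49.6 kcal/mol reaction energy at M06-2X/6-311+G(d,p)//B3LYP-D3(BJ)/def2-SVP in the gas phase, in electronic energy, between the separate, relaxed molecules of the two sides. Its partner has a -47.0 kcal/mol reaction energy at M06-2X/def2-TZVP//B3LYP-D3(BJ)/def2-SVP in the gas phase, in electronic energy, between the separate, relaxed molecules of the two sides. The final entry in my notes is a -59.0 kcal/mol reaction energy at PBE0-D3(BJ)/def2-SVP//B3LYP-D3(BJ)/def2-SVP in the gas phase, in electronic energy, between the separate, relaxed molecules of the two sides.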